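The reaction as drawn is `CC[C:1]#[N+:8][O-:6].Cl[CH:4]=[CH2:5]>>CC[C:1]1=[N:8][O:6][CH2:5][C@@H:4]1Cl`. An ethyl group sits on C1, the carbon triple-bonded to the positively charged N8, and N8 carries O6 with its negative charge. In the other partner, chlorine sits on C4, while C5 is a bare methylene end. The step drawn here, read from left to right, is a 1,3-dipolar cycloaddition of a nitrile oxide to an alkene. Two bonds form, C1-C4 and O6-C5, and they close a five-membered ring of C1, N8, O6, C5 and C4 in the product. C4-C5 drops to a single bond, and C1-N8 drops from a triple to a double bond. The chlorine stays on C4, so the ring carbon bearing it stands next to the ring carbon bearing the ethyl group.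

How high is the saddle point of this step, and what number does each level of theory attach to it? The saddle point and the minima on both sides were optimised at B3LYP-D3(BJ)/def2-SVP, and each further level here is a single point on those geometries. The setting, unless another is named: electronic energy, B3LYP-D3(BJ)/def2-SVP, the gas phase, with a barrier measured from the separated molecules. The calculation finds a barrier of 10.2 kcal/mol above the separated molecules, in electronic energy at B3LYP-D3(BJ)/def2-SVP in the gas phase. For the step as a whole, it finds a reaction energy that comes to -43.0 kcal/mol between the separate, relaxed molecules of the two sides, in electronic energy at B3LYP-D3(BJ)/def2-SVP in the gas phase. Each shift below is counted against this level.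

Take B3LYP/6-31G(d) next. Single points on the same structures give a barrier of 15.7 kcal/mol above the separated molecules, in electronic energy at B3LYP/6-31G(d)//B3LYP-D3(BJ)/def2-SVP in the gas phase. This level returns a reaction energy that comes to -40.6 kcal/mol between the separate, relaxed molecules of the two sides, in electronic energy at B3LYP/6-31G(d)//B3LYP-D3(BJ)/def2-SVP in the gas phase. Set against B3LYP-D3(BJ)/def2-SVP, B3LYP/6-31G(d)//B3LYP-D3(BJ)/def2-SVP raises the barrier, counted from the separated molecules, by 5.5 kcal/mol; both barriers are in electronic energy in the gas phase.

PBE0-D3(BJ)/def2-SVP keeps the basis set of the geometry's own level and names another functional. Here the step has a barrier of 10.3 kcal/mol above the separated molecules, in electronic energy at PBE0-D3(BJ)/def2-SVP//B3LYP-D3(BJ)/def2-SVP in the gas phase. Alongside it stands a reaction energy that comes to -49.1 kcal/mol between the separate, relaxed molecules of the two sides, in electronic energy at PBE0-D3(BJ)/def2-SVP//B3LYP-D3(BJ)/def2-SVP in the gas phase. Set against B3LYP-D3(BJ)/def2-SVP, PBE0-D3(BJ)/def2-SVP//B3LYP-D3(BJ)/def2-SVP moves the barrier, counted from the separated molecules, by 0.1 kcal/mol: the two values count as about the same; both barriers are in electronic energy in the gas phase.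

What of M06-2X/6-31G(d) and M06-2X/6-311+G(d,p), which use one functional on two basis sets? The step carries a barrier of 14.1 kcal/mol above the separated molecules, in electronic energy at M06-2X/6-31G(d)//B3LYP-D3(BJ)/def2-SVP in the gas phase. With it comes a reaction energy that comes to -51.6 kcal/mol between the separate, relaxed molecules of the two sides, in electronic energy at M06-2X/6-31G(d)//B3LYP-D3(BJ)/def2-SVP in the gas phase. Set against B3LYP-D3(BJ)/def2-SVP, M06-2X/6-31G(d)//B3LYP-D3(BJ)/def2-SVP raises the barrier, counted from the separated molecules, by 3.9 kcal/mol; both barriers are in electronic energy in the gas phase. On the second basis set, the calculation yields a barrier of 15.4 kcal/mol above the separated molecules, in electronic energy at M06-2X/6-311+G(d,p)//B3LYP-D3(BJ)/def2-SVP in the gas phase. The two sides of the reaction stand apart by a reaction energy that comes to -47.4 kcal/mol between the separate, relaxed molecules of the two sides, in electronic energy at M06-2X/6-311+G(d,p)//B3LYP-D3(BJ)/def2-SVP in the gas phase. Set against B3LYP-D3(BJ)/def2-SVP, M06-2X/6-311+G(d,p)//B3LYP-D3(BJ)/def2-SVP raises the barrier, counted from the separated molecules, by 5.2 kcal/mol; both barriers are in electronic energy in the gas phase.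

One level remains, ωB97X-D/6-311+G(d,p), which shares that second basis set. Its single points give the step a barrier of 15.3 kcal/mol above the separated molecules, in electronic energy at ωB97X-D/6-311+G(d,p)//B3LYP-D3(BJ)/def2-SVP in the gas phase. Beside this barrier stands a reaction energy that comes to -45.6 kcal/mol between the separate, relaxed molecules of the two sides, in electronic energy at ωB97X-D/6-311+G(d,p)//B3LYP-D3(BJ)/def2-SVP in the gas phase. Set against B3LYP-D3(BJ)/def2-SVP, ωB97X-D/6-311+G(d,p)//B3LYP-D3(BJ)/def2-SVP raises the barrier, counted from the separated molecules, by 5.1 kcal/mol; both barriers are in electronic energy in the gas phase.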